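`C1CC1[C:8]([CH:9]=[C:7]=[O:4])=[O:2].[CH2:3]=[O:6]>>C1CC1[C:8]1=[CH:9][C:7](=[O:4])[O:6][CH2:3][O:2]1`

`C1CC1[C:8]([CH:9]=[C:7]=[O:4])=[O:2].C[CH:3]=[O:6]>>C[C@H:3]1[O:2][C:8](C2CC2)=[CH:9][C:7](=[O:4])[O:6]1`

The pair shown is made of two reactions of a single class: from left to right as drawn, a [4+2] cycloaddition of an alpha-oxoketene with a carbonyl compound to a 1,3-dioxin-4-one each time.

One group separates these two drawings: at the one varied position on C3, the hydrogen member has a hydrogen and the methyl member has a methyl group. The left-hand side of each reaction holds two molecules. Both members share the alpha-oxoketene, which has a cyclopropyl ring on the ketone carbon C8. C8 bears O2 and is joined through C9 to the ketene carbon C7, which bears O4. The second molecule is formaldehyde in the hydrogen member and acetaldehyde in the methyl member, with C3 double-bonded to O6. The right-hand side of each reaction holds one molecule, a six-membered ring of C8, C9, C7, O6, C3 and O2. The two members change the same bonds. O2-C3 forms, and C7-O6 forms. C3-O6 drops to a single bond, O2-C8 drops to a single bond, and C9-C7 drops to a single bond. C8-C9 rises to a double bond. C3 is one of the atoms whose bonds change. On the left-hand side, the methyl group of the methyl member sits directly on that atom. On the right-hand side it sits on the same atom, now the ring carbon between O2 and O6.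

The structures of reactants and products were optimised once, in the gas phase, and both media use them; one definition serves both members: right-hand side less left-hand side, taken between the separate, relaxed molecules of the two sides; the four reaction energies are electronic energies, computed at B3LYP-D3(BJ)/def2-SVP; reaction energies are ranked with their signs, the more negative being the lower, and not ranked at 1.0 kcal/mol or less apart. For the reaction energy in the gas phase the calculation returns -35.6 kcal/mol for the hydrogen member and -33.4 kcal/mol for the methyl member; the two differ by 2.2 kcal/mol, with the hydrogen member the lower. The hydrogen member has a reaction energy of -35.3 kcal/mol in a conductor-like polarizable continuum model of toluene, the methyl member one of -32.6 kcal/mol: a difference of 2.7 kcal/mol, and the hydrogen member lies lower. Subtracting the hydrogen member's reaction energy from the methyl member's gives the energy of a formal exchange: the methyl member's reaction forwards, the hydrogen member's backwards. From the gas phase to the conductor-like model of toluene, +0.3 kcal/mol is the shift of the hydrogen member's reaction energy and +0.8 kcal/mol that of the methyl member's: the difference goes from +2.2 kcal/mol to +2.7 kcal/mol, a change of 0.5 kcal/mol. Within the class (824 counted pairs from 468 reactions), by size, reaction energies shift by 0.9 kcal/mol in the median and differences change by 0.3 kcal/mol; eight in ten differences change by no more than 0.6 kcal/mol; a lower member is named in the gas phase in 551 pairs; in the conductor-like model of toluene that member stays lower in 524, gives way in none, and the call is too close in 27; this pair was itself counted. In the case of one more pair from this class, take the difference as it stands in the gas phase and use that value in the conductor-like model of toluene: eight pairs out of ten stay within 0.6 kcal/mol; the lower member stays the lower in 524 of 551 pairs that can be ranked; single reaction energies are shifted at least twice as much, 0.9 kcal/mol against 0.3 kcal/mol in the median; the 0.6 kcal/mol reflects how the differences scatter, not how accurate the continuum model is. In this pair the difference changes by 0.5 kcal/mol, within the rule's 0.6 kcal/mol; the hydrogen member stays the lower member, in the gas phase and in the conductor-like model of toluene.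

How often such an estimate holds was counted on some computed cases of the class; for further cases it may hold less often.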